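`[H]/[N:2]=[N:3]/[O:9][CH2:1]O`

A hydroxymethyl group sits on O9 and a hydrogen on N2 in the step drawn as `[H]/[N:2]=[N:3]/[O:9][CH2:1]O>>[H]/[N:2]=[N+:3](/[O-:9])[CH2:1]O`. A class here gathers steps in which the same bonds change; in this step a carbon-nitrogen bond forms and a carbon-oxygen bond breaks; its fellow members are steps that start from one molecule, from two public data sets, recomputed here. For the class it counts which bonds change and which of them share an atom, nothing else in the molecule; no member has more than 10 non-hydrogen atoms. The reactant is an open chain of five non-hydrogen atoms: N2 is double-bonded to N3, N3 is singly bonded to O9, and O9 is singly bonded to the methylene carbon C1, which ends in a hydroxyl group. C1 carries two oxygens, O9 and the hydroxyl oxygen, along with two hydrogens, and N3 carries no hydrogen. No atom of the reactant bears a formal charge. The hydroxymethyl group passes from O9 to the adjacent N3: C1-O9 breaks and C1-N3 forms in the same step. At the saddle point C1, O9 and N3 make up a ring of three atoms, and N2 lies outside it. In the product the new bond ties C1 to N3, which now has three neighbours, N2, O9 and C1, and bears a formal positive charge, while O9 has N3 as its one neighbour and bears a formal negative charge. Gas phase, electronic energies, barriers from the minimum at the reactant end of the path; the geometries come from B3LYP-D3(BJ)/def2-SVP. This step's barrier is 61.7 kcal/mol at B3LYP-D3(BJ)/def2-SVP and 64.6 kcal/mol at ωB97M-V/def2-TZVP: it moves by +2.9 kcal/mol. That move has a median of -0.6 kcal/mol in its class (120 steps computed alike) and runs from -2.1 kcal/mol to +3.6 kcal/mol in eight of ten: this step lies inside that span. Here the allowance outweighs the class's median move, -0.6 kcal/mol; for a next step of this class computed alike, add the class's median to its barrier at B3LYP-D3(BJ)/def2-SVP and allow 4.2 kcal/mol either way for the barrier at ωB97M-V/def2-TZVP: the sum lay that near in eight of ten or more of the steps counted. Taken as it is, this step's barrier at B3LYP-D3(BJ)/def2-SVP misses the one at ωB97M-V/def2-TZVP by 2.9 kcal/mol; the sum with the median, 61.1 kcal/mol, is 3.5 kcal/mol off, within the allowance; on this step the median added makes the miss larger, not smaller. This step is one of the 120 steps counted.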